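How high is the barrier for the motion of this molecule? The answer begins with the drawing: `O=C(O)Cc1c2ccc[cH:8][c:10]2[n:4](-[c:6]2[c:3]([OH:2])cc(O)c(C(=O)N3Cc4ccccc4C3)[cH:5]2)[cH:7]1`. OrbMol v2 (a neural network potential) produced the energies and coordinates. N4 is the nitrogen of an indole, and it carries C6, a carbon of a benzene ring. The indole carbon bonded to C7 carries an acetic acid chain. On the benzene ring, a hydroxy group sits opposite C6, and the carbon bonded to C5 holds an amide carbonyl. The amide nitrogen lies in a ring fused to a further benzene ring. The moving part is the bond N4-C6, which joins the indole to the benzene ring. The motion is the passage of two joined aromatic rings through one plane. Next to the axis, C7 bears a hydrogen, C10 belongs to a fused ring, C5 bears a hydrogen and C3 bears a hydroxy group. In the labels, H8 belongs to the ring carbon bonded to C10, and O2 is the hydroxy oxygen.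

The drawing leaves several matters open. Which edge of the indole passes which edge of the benzene ring? How far do the ring planes turn along the way? Which atoms come nearest each other during the passage? Does N4-C6 stretch at the crossing? Does the end lie above the start?

The shape at the three points comes first. At the transition state C10 faces C5 and C7 faces C3. In the first minimum the angle between the two ring planes is about 55°, at the transition state 3°, in the second minimum about 55°. The torsion angle C10-N4-C6-C3 measures 175° in the transition structure. Each edge of the passage then has its own contact to read. At the transition state, where C10 meets C5, H8···H5 is down to 1.66 Å. On the edge where C7 faces C3, the closest contact at the saddle point is H7···O2 at 1.99 Å. The axis and an angle beside it complete the geometry. At the transition state N4-C6 stands at 1.43 Å; it is 1.42 Å in the first minimum and 1.42 Å in the second minimum. The angle C7-N4-C6 goes from 126° through 124° at the transition state to 126°. The energies belong to the same three points. The potential aims to copy ωB97M-V with def2-TZVPD. Each energy below carries the same reference. Gas-phase electronic energy is meant, measured from the starting form. The path to the transition state requires a 10.7 kcal/mol barrier. One starting conformer stands behind the barrier. The step ends 1.1 kcal/mol above its start, which leaves 9.6 kcal/mol for the reverse step. All of these figures belong to the passage described above. The passage with C10 facing C3 was not computed.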